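`C/[CH:8]=[CH:9]/[CH2:4][SiH2:1]C1CCCC1`

The silicon atom Si1 of the reactant carries two hydrogens and a cyclopentyl ring, and its fourth bond runs to the methylene carbon C4. Beside C4 stands C9, which bears one hydrogen and is joined by a double bond to C8. C8 bears one hydrogen and a methyl group. The double bond is drawn trans, with C4 and the methyl group on opposite sides of it. The reaction as drawn is `C/[CH:8]=[CH:9]/[CH2:4][SiH2:1]C1CCCC1>>C[C@H:8]([CH:9]=[CH2:4])[SiH2:1]C1CCCC1`. As drawn, from left to right, this step is a 1,3-silyl shift of an allylsilane.

Three carbons form the allyl unit of the reactant: C4 and C8 at its two ends, with C9 between them. Si1 is bonded to one end of this unit on the left of the arrow and to the other end on the right. The Si1-C8 bond forms and the Si1-C4 bond breaks. The C4-C9 bond rises to a double bond, and the C9-C8 bond drops to a single bond. Silicon therefore keeps four bonds and exchanges one carbon partner for another. Every hydrogen stays on the atom that carries it in the reactant, and the cyclopentyl ring and the methyl group keep their places on Si1 and C8. New in the product are the terminal vinyl group, made up of C9 and C4, and the silicon bond at C8, which now bears silicon, methyl, hydrogen and the vinyl group and is a stereocentre, drawn as one configuration.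

Counted from the reactant at its lowest located minimum: electronic energies, gas phase, geometries from B3LYP-D3(BJ)/def2-SVP throughout. At B3LYP-D3(BJ)/def2-SVP this step's barrier is 49.6 kcal/mol, at ωB97M-V/def2-TZVP 47.1 kcal/mol: a move by -2.5 kcal/mol. The 135 steps of its class computed alike show -1.4 kcal/mol in the median for that change, eight of ten between -2.7 kcal/mol and 0.0 kcal/mol: this step lies inside that span. The barrier at B3LYP-D3(BJ)/def2-SVP with the class's median added came within 1.4 kcal/mol of the barrier at ωB97M-V/def2-TZVP in eight of ten or more of these steps: allow for as much on a next step of the class. This step's own sum, 48.2 kcal/mol, misses its barrier at ωB97M-V/def2-TZVP by 1.1 kcal/mol: within the allowance; with nothing added the two barriers lie 2.5 kcal/mol apart; this step is itself among the 135 steps counted.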